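The forecaster's first thought came from this drawing: `[CH2:1]=[S+:9][O-:6].C[C:2](C)=[CH:3]C(F)F>>C[C:2]1(C)[O:6][S:9][CH2:1][C@H:3]1C(F)F`.

As drawn, from left to right, this step is a 1,3-dipolar cycloaddition of a sulfine (a thiocarbonyl oxide) to an alkene.

Partner A is `[CH2:1]=[S+:9][O-:6]`, which bears C1, O6 and S9, and partner B is `C[C:2](C)=[CH:3]C(F)F`, which bears C2 and C3.

What can be read off without any calculation? C1 is the methylene end of partner A, O6 is its oxygen end, and S9 stands between them. In partner B, C2 bears two methyl groups and C3 bears the difluoromethyl group. The product is a five-membered ring of C2, O6, S9, C1 and C3, so two bonds form: C1-C3 and O6-C2. C3-C2 drops to a single bond, and so does C1-S9.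

The forecaster thought first that the two ends of partner A would behave very differently. It reasoned that C1 would be a soft carbon end that should pair naturally with C3. C3 was expected to be the better acceptor, since the difluoromethyl group should pull electron density away from it, but this premise is probably mistaken, as that group and the two methyls shift π density towards C3 and leave C2 the better acceptor. O6 was expected to bond with more reluctance at long range, since oxygen should be the harder end and, on the same premise, C2 was taken for the more electron-rich carbon, though it is probably the electron-poorer one. The forecaster concluded that each forming bond would have its own length at the saddle point.

The forecaster argued that a sulfine should be a modest dipole. It expected the alkene to pay a real cost in pyramidalizing its tertiary carbon. It reasoned that organizing two partners would add an entropy penalty, and it guessed a figure for the barrier above the encounter complex. The forecaster reasoned that a mixed degree of bond formation would place the saddle around the middle of the path.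

A sceptic now wants three things: how long the forming bonds are at the saddle point, how far the bonding has gone there, and how high the saddle stands. But is there a single saddle on the way to the ring at all? The path runs in one stage, and its saddle point has a single imaginary frequency of 380i cm-1.

How long is the carbon-carbon contact there? The optimised structure has a C1-C3 distance of 2.22 Å at the transition state. The forecast of 2.20 Å for C1-C3 was 0.02 Å too short, which counts as a hit.

And the contact at the oxygen end? Here the same structure has an O6-C2 distance of 2.34 Å. The forecast of 2.45 Å for O6-C2 was 0.11 Å too long, which counts as a hit.

A distance needs a yardstick, and the ring itself supplies one, with a C1-C3 distance of 1.53 Å at the product end of the path and an O6-C2 distance of 1.45 Å. Which of the two contacts carries the motion across the saddle? Of the stretching of the two forming bonds in the imaginary mode, C1-C3 makes up 72%.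

Lengths alone leave open how much bonding exists at those distances. By bond order is meant the Wiberg bond order in the IAO basis, by charge the IAO charge, at B3LYP-D3(BJ)/def2-SVP. The saddle point has C1-C3 with a bond order of 0.37 at the transition state and O6-C2 with a bond order of 0.23. What of the bonds already present in the partners? They stand as C1-S9 with a bond order of 1.37, C3-C2 with a bond order of 1.48 and S9-O6 with a bond order of 1.16. Measured against the whole change, C1-C3 stands at 37% of its change in bond order, and O6-C2 stands at 25% of its change in bond order. On average the two forming bonds stand at 31% of their change in bond order. The blind forecast that the transition state would be central does not hold: this is an early transition state.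

Which way does charge move between the partners on the way there? Partner B has given up 0.11 e of charge at the transition state, and partner A has taken up 0.11 e of charge at the transition state. Which pairing of frontier orbitals lies closer? On that, the gap from the HOMO of partner A to the LUMO of partner B at B3LYP-D3(BJ)/def2-SVP, 7.0 eV, is larger than the gap from the HOMO of partner B to the LUMO of partner A at B3LYP-D3(BJ)/def2-SVP, 5.0 eV.

That leaves the cost, and an energy needs its terms stated. Energies are given in free energy (harmonic, 1 M) at ωB97M-V/def2-TZVP//B3LYP-D3(BJ)/def2-SVP in the gas phase, unless something else is named, and a barrier is counted from the complex of the two partners. The transition state computed for this step is the exo one. To reach the saddle, each partner must change shape, so what does that take? Here the electronic distortion energy of partner A at B3LYP-D3(BJ)/def2-SVP in the gas phase, 13.0 kcal/mol, is larger than that of partner B, 8.8 kcal/mol. What comes back from the contact between them? The answer is an electronic interaction energy of -15.7 kcal/mol between the two distorted partners at the transition state at B3LYP-D3(BJ)/def2-SVP in the gas phase. Seen from the separated molecules, the saddle stands as a 6.2 kcal/mol barrier in electronic energy above the separated molecules at B3LYP-D3(BJ)/def2-SVP in the gas phase.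

What lies beyond the saddle? The ring closes with a reaction energy of -24.0 kcal/mol in free energy (harmonic, 1 M) between the minima at the two ends of the path at ωB97M-V/def2-TZVP//B3LYP-D3(BJ)/def2-SVP in the gas phase.

One question remains, the height of the step itself. The climb comes out as a 26.9 kcal/mol barrier in free energy (harmonic, 1 M) above the complex of the two partners at ωB97M-V/def2-TZVP//B3LYP-D3(BJ)/def2-SVP in the gas phase. The blind forecast of 27.0 kcal/mol for the barrier in free energy (harmonic, 1 M) above the complex of the two partners at ωB97M-V/def2-TZVP//B3LYP-D3(BJ)/def2-SVP in the gas phase was 0.1 kcal/mol too high, which counts as a hit.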